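The groups at the reacting atoms can be read straight off the drawing: `COC[N+:7]([BH3-:6])=[C:3](C)C>>COC[N:7]([BH2:6])[CH:3](C)C`.

The step drawn here, read from left to right, is a hydride shift from boron to carbon in the Lewis adduct of a borane and an imine. The step starts from the Lewis adduct of the borane and the imine, and the B-N bond stays; the saddle point and the path are computed here for that adduct alone, in the gas phase.

On the left, N7 carries a methoxymethyl group, is bonded to B6 and is joined by a double bond to C3, and the drawing gives it a positive formal charge. C3 carries two methyl groups and no hydrogen. B6 carries three hydrogens, H6 among them, and a negative formal charge. The B6-H6 bond breaks, leaving two hydrogens on B6, and the H6-C3 bond forms. C3-N7 drops to a single bond. In the product, C3 is the middle carbon of an isopropyl group on N7, with H6 on it, and neither N7 nor B6 has a formal charge.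

One level serves throughout, B3LYP-D3(BJ)/def2-SVP, and the energies are electronic; the zero of every barrier is the reactant at its lowest located minimum; the geometries are those optimised in the gas phase, and a solvent model enters by single-point energies on them. For this step the calculation gives a barrier of 26.0 kcal/mol in the gas phase and of 27.4 kcal/mol in a conductor-like polarizable continuum model of toluene, a shift of +1.4 kcal/mol with the change of medium. Taking the 108 counted steps of the class together, this change of medium moves the barrier by +1.4 kcal/mol in the median; +1.0 kcal/mol to +1.8 kcal/mol covers eight of ten steps; this step is one of the counted; it lies within that span. Turning to a further step of this class, the barrier in the conductor-like model of toluene is estimated as the one in the gas phase plus 1.4 kcal/mol; the margin that goes with the estimate is 0.4 kcal/mol (so far does the span reach from its median); the margin is as wide as the shift scatters in the class and says nothing of a model's accuracy. For the step at hand, 26.0 kcal/mol plus 1.4 kcal/mol gives 27.4 kcal/mol, the very value computed in the conductor-like model of toluene, to the tenth; the barrier in the gas phase, left as it is, lies 1.4 kcal/mol from the value computed in the conductor-like model of toluene.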